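`O=[C:6]=[CH:4]Br.C1COC(C[CH:2]=[O:5])O1`

The question: what has to happen at C4-C2, C6-O5, C4-C6 and C2-O5 for `O=[C:6]=[CH:4]Br.C1COC(C[CH:2]=[O:5])O1>>O=[C:6]1[C@@H:4](Br)[C@H:2](CC2OCCO2)[O:5]1` to go from left to right? The step drawn here, read from left to right, is a [2+2] cycloaddition of a ketene with a carbonyl compound to a beta-lactone.

Two bonds have to be made: C4-C2 forms, and C6-O5 forms. Both join one molecule to the other. The two remaining changes lie within the reactants: C4-C6, drawn as a double bond in the ketene, drops to a single bond, and C2-O5, the double bond of the aldehyde, drops to a single bond. As drawn, neither pair of atoms comes apart.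

In the ketene `O=[C:6]=[CH:4]Br`, C6 stands between C4 and an unlabelled oxygen atom, with a double bond to each. C4 bears one hydrogen and the bromine atom. In the partner `C1COC(C[CH:2]=[O:5])O1`, C2 bears one hydrogen, the double bond to O5 and a methylene group. That methylene group is attached to a ring carbon that stands between two ring oxygens. The ring is five-membered, with two oxygen atoms and three carbon atoms. This ring and the methylene link stand unchanged in the product.

The new ring of the product `O=[C:6]1[O:5][C@@H:2](CC2OCCO2)[C@@H:4]1Br` is four-membered. Its members run C6, C4, C2, O5, and O5 closes back to C6. In this ring, C6 bears O5 and keeps its double bond to the unlabelled oxygen atom, C4 bears the bromine atom and one hydrogen, and C2 bears O5, one hydrogen and the methylene group.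

Counted from the separated molecules; in this class two molecules meet at the saddle point; all at B3LYP-D3(BJ)/def2-SVP in the gas phase, the geometries and harmonic frequencies too. Added here is the change in zero-point energy, the energy that a molecule's vibrations keep even at absolute zero. A correction of +2.0 kcal/mol leads from 9.5 kcal/mol in electronic energy to 11.5 kcal/mol with zero-point energy. 380 reactions of the class are counted: their median correction is +1.6 kcal/mol, and four of five run from +1.2 kcal/mol to +1.9 kcal/mol. A margin of 0.4 kcal/mol around the electronic barrier plus 1.6 kcal/mol took in at least four in five of these reactions: keep it for a further reaction. Here: 11.1 kcal/mol by the sum, 11.5 kcal/mol by the calculation: 0.4 kcal/mol apart, inside the margin.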